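Look at the drawing first: `C[N:5]=[O:6].O[CH2:2][CH:4](O)[OH:7]>>O[CH:4]=[O:7].C[N:5]([OH:6])[CH2:2]O`. In one molecule, N5 carries a methyl group and a double bond to O6. In the other molecule, C2 and C4 are joined to each other. C2 carries one hydroxyl group and C4 carries two, one of them being the O7-H7 group. Reading across the arrow, C2-N5 forms and H7-O6 forms, while C4-C2 breaks and O7-H7 breaks. C4-O7 rises to a double bond and N5-O6 drops to a single bond. So the carbon chain is cut. C4 leaves as `[O:7]=[CH:4]O`, and C2 stays attached to its hydroxyl group and is now bonded to nitrogen, in `C[N:5]([OH:6])[CH2:2]O`. The methyl group stays on N5, and O6 now carries the former H7. All of this belongs to one reaction step, and at its saddle point the reacting atoms form a ring of six atoms.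

What a synthetic chemist wants from a calculation here is a height for that saddle point. The saddle point and the minima on both sides were optimised at B3LYP-D3(BJ)/def2-SVP in the gas phase, and every other level is a single point on those structures. For what comes next, the level is B3LYP-D3(BJ)/def2-SVP in the gas phase and the energies are given in electronic energy, unless something else is named; a barrier is counted from the separated molecules. What does a change of level do to the barrier of this step? Which way does each change go, and by how much?

Start with the dispersion term: at B3LYP-D3(BJ)/def2-SVP, in electronic energy, the D3(BJ) dispersion term lowers the barrier, counted from the separated molecules, by 5.9 kcal/mol. Two further levels remain, with a different functional each and a shared basis set. For the first, going from B3LYP-D3(BJ)/def2-SVP to M06-2X/def2-TZVP//B3LYP-D3(BJ)/def2-SVP, in electronic energy in the gas phase, raises the barrier, counted from the separated molecules, by 17.6 kcal/mol. For the second, going from B3LYP-D3(BJ)/def2-SVP to ωB97M-V/def2-TZVP//B3LYP-D3(BJ)/def2-SVP, in electronic energy in the gas phase, raises the barrier, counted from the separated molecules, by 19.5 kcal/mol.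

How high does the saddle point stand at each level? In the calculation, the barrier in electronic energy above the separated molecules in the gas phase, always with the saddle point and the minima on both sides as optimised at B3LYP-D3(BJ)/def2-SVP, comes to 52.9 kcal/mol at B3LYP-D3(BJ)/def2-SVP, 58.8 kcal/mol at B3LYP/def2-SVP, 70.6 kcal/mol at M06-2X/def2-TZVP and 72.5 kcal/mol at ωB97M-V/def2-TZVP.

That leaves the products against the starting molecules. The calculation has a reaction energy in electronic energy between the separate, relaxed molecules of the two sides at B3LYP-D3(BJ)/def2-SVP in the gas phase that comes to -26.0 kcal/mol, and beside it stands a reaction energy in electronic energy between the separate, relaxed molecules of the two sides at B3LYP/def2-SVP//B3LYP-D3(BJ)/def2-SVP in the gas phase that comes to -25.9 kcal/mol. The remaining two levels give a reaction energy in electronic energy between the separate, relaxed molecules of the two sides at M06-2X/def2-TZVP//B3LYP-D3(BJ)/def2-SVP in the gas phase that comes to -24.6 kcal/mol and a reaction energy in electronic energy between the separate, relaxed molecules of the two sides at ωB97M-V/def2-TZVP//B3LYP-D3(BJ)/def2-SVP in the gas phase that comes to -24.2 kcal/mol.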